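The bonds to watch in `c1cc([C:7](=[O:9])[CH2:2][SiH3:5])co1>>c1cc([C:7]([O:9][SiH3:5])=[CH2:2])co1` are Si5-O9, which forms, and Si5-C2, which breaks. Read the drawing from left to right: C7 carries the five-membered ring with its ring oxygen and is double-bonded to O9, and C2 is the methylene carbon between C7 and the silyl group. Si5 starts on C2 and ends on O9, and each of those two atoms is joined to C7. In the drawn product, C2-C7 rises to a double bond and C7-O9 drops to a single bond, while the ring is drawn unchanged. As drawn, from left to right, this step is a 1,3-shift of a silyl group from carbon to oxygen.

Anyone planning around this step has plain questions. How high is the barrier to moving the silyl group? How much does that figure depend on the level used to compute it? And how does the product stand against the reactant from one level to the next? The saddle point and the minima on both sides were optimised at B3LYP-D3(BJ)/def2-SVP in gas phase, and every other level here is a single point on those structures. Energies are given in electronic energy at B3LYP-D3(BJ)/def2-SVP in the gas phase and a barrier is counted from the reactant at its lowest located minimum, unless something else is named.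

Getting Si5 across to O9 means a barrier that comes to 30.5 kcal/mol in electronic energy above the reactant at its lowest located minimum at B3LYP-D3(BJ)/def2-SVP in the gas phase. The single points on those structures start with a barrier that comes to 29.7 kcal/mol in electronic energy above the reactant at its lowest located minimum at B3LYP/def2-SVP//B3LYP-D3(BJ)/def2-SVP in the gas phase. Next in line stands a barrier that comes to 31.9 kcal/mol in electronic energy above the reactant at its lowest located minimum at ωB97X-D/def2-SVP//B3LYP-D3(BJ)/def2-SVP in the gas phase. A further level, with another basis set, brings a barrier that comes to 33.3 kcal/mol in electronic energy above the reactant at its lowest located minimum at ωB97X-D/6-311+G(d,p)//B3LYP-D3(BJ)/def2-SVP in the gas phase. Then there is a barrier that comes to 27.7 kcal/mol in electronic energy above the reactant at its lowest located minimum at M06-2X/def2-TZVP//B3LYP-D3(BJ)/def2-SVP in the gas phase. The last single point yields a barrier that comes to 27.0 kcal/mol in electronic energy above the reactant at its lowest located minimum at PBE0-D3(BJ)/def2-TZVP//B3LYP-D3(BJ)/def2-SVP in the gas phase.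

Now the other end of the path, where the silyl group is bonded to oxygen and the new carbon-carbon double bond stands. For the optimised structures themselves, the calculation arrives at a reaction energy of -4.6 kcal/mol in electronic energy between the reactant and the product, each at its lowest located minimum at B3LYP-D3(BJ)/def2-SVP in the gas phase. Taking the levels in the line used for the barriers, the list opens with a reaction energy of -5.3 kcal/mol in electronic energy between the reactant and the product, each at its lowest located minimum at B3LYP/def2-SVP//B3LYP-D3(BJ)/def2-SVP in the gas phase. Next stands a reaction energy of -2.0 kcal/mol in electronic energy between the reactant and the product, each at its lowest located minimum at ωB97X-D/def2-SVP//B3LYP-D3(BJ)/def2-SVP in the gas phase. After it comes a reaction energy of -0.9 kcal/mol in electronic energy between the reactant and the product, each at its lowest located minimum at ωB97X-D/6-311+G(d,p)//B3LYP-D3(BJ)/def2-SVP in the gas phase. The line continues with a reaction energy of -10.2 kcal/mol in electronic energy between the reactant and the product, each at its lowest located minimum at M06-2X/def2-TZVP//B3LYP-D3(BJ)/def2-SVP in the gas phase. It closes with a reaction energy of -4.9 kcal/mol in electronic energy between the reactant and the product, each at its lowest located minimum at PBE0-D3(BJ)/def2-TZVP//B3LYP-D3(BJ)/def2-SVP in the gas phase.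

Back to the barrier, since that is the figure a planner reaches for. How far does each level stand from the value at the level of the geometry? On the dispersion term, at B3LYP-D3(BJ)/def2-SVP, in electronic energy, the D3(BJ) dispersion term moves the barrier, counted from the reactant at its lowest located minimum, by 0.8 kcal/mol: the two values count as about the same. Next in the line, with B3LYP-D3(BJ)/def2-SVP as the reference, ωB97X-D/def2-SVP//B3LYP-D3(BJ)/def2-SVP gives a barrier, counted from the reactant at its lowest located minimum, that is 1.4 kcal/mol higher, in electronic energy in the gas phase. With the basis set changed, with B3LYP-D3(BJ)/def2-SVP as the reference, ωB97X-D/6-311+G(d,p)//B3LYP-D3(BJ)/def2-SVP gives a barrier, counted from the reactant at its lowest located minimum, that is 2.8 kcal/mol higher, in electronic energy in the gas phase. Turning to the next name, with B3LYP-D3(BJ)/def2-SVP as the reference, M06-2X/def2-TZVP//B3LYP-D3(BJ)/def2-SVP gives a barrier, counted from the reactant at its lowest located minimum, that is 2.8 kcal/mol lower, in electronic energy in the gas phase. The line ends here: with B3LYP-D3(BJ)/def2-SVP as the reference, PBE0-D3(BJ)/def2-TZVP//B3LYP-D3(BJ)/def2-SVP gives a barrier, counted from the reactant at its lowest located minimum, that is 3.5 kcal/mol lower, in electronic energy in the gas phase.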